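Picture yourself in the forecaster's seat. What could it see? Only the drawn structures, the bonds that change, and the question asked. It saw no energy, no length and no bond order from any calculation.

Start, as it did, with the reactant `c1ccc([C@H:7]2[CH:8]=[CH:2][CH:6]=[CH:5]2)nc1`. You have a five-membered carbon ring with two double bonds, and one saturated ring atom, C7. That atom carries both the hydrogen H7 and the pyridyl group. In the product `c1ccc([C:7]2=[CH:8][CH:2]=[CH:6][CH2:5]2)nc1` the hydrogen stands on C5, the ring neighbour of C7. So H7-C7 breaks and H7-C5 forms. The double bonds are redrawn around the ring: C7-C8 rises to a double bond, C8-C2 drops to a single bond, C2-C6 rises to a double bond, and C6-C5 drops to a single bond. The pyridyl group stays on C7 throughout.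

How did the reasoning go from there? The forecaster pictured a hydrogen bridging its old and its new carbon while the ring electrons shift in a cyclic array. It reasoned that the pyridyl group would become conjugated with the ring diene only in the product, so the step should be downhill. It thought that an aryl group at the migration origin would weakly stabilise the delocalised transition state. The barrier was therefore expected to lie a little below that of the unsubstituted ring. On geometry, the forecaster expected both partial bonds to hydrogen to be stretched beyond their normal length. It argued that a downhill step should leave the breaking bond slightly shorter than the forming one. The forecaster judged that asymmetry to be small, so the transition state should be central.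

Now to the optimised structures, bond by bond. Where does the hydrogen begin? The reactant minimum has H7-C7 at 1.11 Å at the reactant end of the path. At the saddle point you find H7-C7 at 1.28 Å at the transition state. On this breaking bond, the forecast of 1.40 Å for H7-C7 came out 0.12 Å too long, which counts as a hit. And the new partner? The same structure shows H7-C5 at 1.34 Å. The forecast of 1.47 Å for H7-C5 came out 0.13 Å too long, which counts as a hit. Once the shift is complete, the calculation leaves H7-C5 at 1.11 Å at the product end of the path.

Lengths are one measure; you can also ask how far each bond has come electronically. A convention comes with that: the charges are IAO charges and the bond orders are of Wiberg's kind, in the IAO basis, at B3LYP-D3(BJ)/def2-SVP. For the bond that is given up, H7-C7 stands at 49% of its change in bond order at the transition state. For the one being made, H7-C5 stands at 43% of its change in bond order. The ring takes part too, with a bond order of 1.28 for C7-C8 and a bond order of 1.50 for C8-C2. The remaining pair of ring bonds shows a bond order of 1.41 for C2-C6 and a bond order of 1.42 for C6-C5. As for the course of the path, the path runs in one stage, and the analysis assigns a synchronicity of 0.94 at the transition state. What of the place of the saddle point along the way? Here the blind forecast that the transition state would be central holds: this is a central transition state.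

That leaves the energies, and you need their convention too: the level is ωB97M-V/def2-TZVP//B3LYP-D3(BJ)/def2-SVP in the gas phase and the energies are given in free energy (harmonic, 1 M), unless something else is named; a barrier is counted from the minimum at the reactant end of the path. How does the product end compare with the start? The two minima are linked by a -5.1 kcal/mol reaction energy in free energy (harmonic, 1 M) between the minima at the two ends of the path at ωB97M-V/def2-TZVP//B3LYP-D3(BJ)/def2-SVP in the gas phase. And how high is the climb? Computed for this hydrogen shift is a barrier of 21.0 kcal/mol in free energy (harmonic, 1 M) above the minimum at the reactant end of the path at ωB97M-V/def2-TZVP//B3LYP-D3(BJ)/def2-SVP in the gas phase. Against that number, the blind forecast of 25.0 kcal/mol for the barrier in free energy (harmonic, 1 M) above the minimum at the reactant end of the path at ωB97M-V/def2-TZVP//B3LYP-D3(BJ)/def2-SVP in the gas phase came out 4.0 kcal/mol too high.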